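Bonds to make and break, read off `OC[C@@H:1]1C[N:8]1[CH3:6]>>OC[C:1]1=[N+:8]([CH2-:6])C1.[H][H]`: H6-H1 has to be made, C6-H6 and C1-H1 have to be broken. Sorted by what happens to the bonds, this step stands with steps that start from one molecule, from two public data sets, recomputed alike, in which likewise a hydrogen-hydrogen bond forms, two carbon-hydrogen bonds break and a carbon-nitrogen single bond becomes a double bond. Membership goes by the changing bonds and by which of them share an atom, not by what else the molecule bears; the largest member has 7 non-hydrogen atoms. The starting molecule, `OC[C@@H:1]1C[N:8]1[CH3:6]`, is neutral and carries no formal charges. Its three-membered ring holds C1, N8 and one methylene carbon. C1 bears H1 and a hydroxymethyl group, and it is a stereocentre as drawn. N8 bears the methyl carbon C6, and H6 is one of the three hydrogens on C6. C1 and C6 are both bonded to N8, so H6 and H1 lie on neighbours of the same nitrogen, one on a ring carbon and one on the carbon outside the ring. One molecule goes in and two come out: `[H][H]`, the hydrogen molecule made of H6 and H1, and `OC[C:1]1=[N+:8]([CH2-:6])C1`. New in that second product is a drawn double bond inside the ring between C1 and N8, with a formal positive charge on N8. C1 now bears no hydrogen, and C6 is a methylene end with a formal negative charge. Geometries from B3LYP-D3(BJ)/def2-SVP; on them electronic energies in the gas phase, barriers from the minimum at the reactant end of the path. From B3LYP/def2-SVP to B3LYP-D3(BJ)/def2-SVP this step's barrier goes from 85.5 kcal/mol to 84.4 kcal/mol: by -1.1 kcal/mol. The class's own record, 49 steps computed alike: a median move of -1.6 kcal/mol, eight of ten from -2.1 kcal/mol to -1.2 kcal/mol: this step lies over the upper end of that span. Take the barrier at B3LYP/def2-SVP of a next step computed alike and add the median of its class; the barrier at B3LYP-D3(BJ)/def2-SVP should lie within 0.5 kcal/mol of that: in the class itself that held for eight of ten or more of the steps. With nothing added this step's barrier at B3LYP/def2-SVP lies 1.1 kcal/mol from the one at B3LYP-D3(BJ)/def2-SVP; the class's median brings it to 83.9 kcal/mol, which is 0.5 kcal/mol off: within the allowance; that allowance is the span's longer side from the median: a step can lie beyond the end nearer the median and within the allowance. This step belongs to the 49 steps counted.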